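`C/[C:6](c1cccc(C(F)(F)F)c1)=[S+:4]\[O-:5].FC(F)(F)[C:8]#[CH:2]`

The ring in which the bonds change has five atoms: C6, S4, O5, C8 and C2. Three of them come from one reactant, `C/[C:6](c1cccc(C(F)(F)F)c1)=[S+:4]\[O-:5]`, and two from the other, `FC(F)(F)[C:8]#[CH:2]`. In the sulfur-containing reactant, C6 carries a methyl group and a phenyl ring and is doubly bonded to S4. S4 carries O5 and, as drawn, a formal positive charge, while O5 bears a formal negative charge. The phenyl ring has a trifluoromethyl group meta to C6. The structure is drawn with this aryl group trans to O5 and the methyl group cis to it. In the other reactant, C2 and C8 are the two ends of a triple bond. C2 carries one hydrogen, and C8 carries a trifluoromethyl group.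

The alkyne carbons add across the ends of the three-atom chain C6, S4, O5. At the carbon end, C6-C2 forms, joining C6 to the hydrogen-bearing carbon. At the oxygen end, O5-C8 forms, joining the oxygen to the carbon that bears the trifluoromethyl group. Within the chain, C6-S4 drops to a single bond, and between the former alkyne carbons, C2-C8 drops to a double bond. S4 and O5 remain neighbours, drawn singly bonded in reactant and product alike, and the drawn product carries no formal charges.

The product, `C[C@:6]1(c2cccc(C(F)(F)F)c2)[S:4][O:5][C:8](C(F)(F)F)=[CH:2]1`, is a single ring of five atoms: one sulfur, one oxygen and three carbons. The methyl group and the aryl ring both stand on C6, now a stereocentre with four different substituents, drawn as one configuration. The aryl ring keeps its trifluoromethyl group meta to C6, outside the new ring. The hydrogen stays on C2 and the second trifluoromethyl group stays on C8, the two ring carbons of the double bond.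

43 reactions that we have computed ourselves make up a card of this reaction's class: each, as drawn, a 1,3-dipolar cycloaddition of a sulfine (a thiocarbonyl oxide) to an alkyne, each with a path that joins its two ends; all of them are computed here along the path that bonds the substituted carbon of the alkyne to the oxygen end of the dipole, and vary in the group trans to the oxygen on the thiocarbonyl S-oxide's methyl-bearing carbon and in the group on the triple bond. Energies are electronic energies at ωB97M-V/def2-TZVP//B3LYP-D3(BJ)/def2-SVP in the gas phase; a barrier counts from the separated molecules. On the card the middle eight tenths of the barriers run from 18.5 kcal/mol to 23.8 kcal/mol, around a median of 21.2 kcal/mol. The card's test on itself: each member is left out in turn and given the median of the others; the mean absolute error is 1.7 kcal/mol, and 60% of the estimates lie within two kcal/mol. Made without this reaction, the estimate is 21.3 kcal/mol. The barrier from the calculation itself is 19.5 kcal/mol. Against the card's middle eight tenths this barrier lies inside the span. The estimate is 1.8 kcal/mol too high; this miss is about as large as the card's mean error, 1.7 kcal/mol. At the saddle point, C6-C2 measures 2.06 Å to 2.26 Å in eight of ten of the card's reactions, 2.11 Å by the card's estimate and 2.25 Å in the calculation; O5-C8 measures 2.08 Å to 2.44 Å in eight of ten of the card's reactions, 2.28 Å by the card's estimate and 2.08 Å in the calculation. The saddle point is early, judged by how far the bond changes have come.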